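In the reactant of `C[C:3]1=[CH:1][C:7](=O)[C@@:6]1(C)Cl>>C/[C:3]([CH:1]=[C:7]=O)=[C:6](/C)Cl`, C6 carries a methyl group and a chlorine atom, C3 a methyl group, C1 one hydrogen, and C7 a carbonyl oxygen. As drawn, from left to right, this step is an electrocyclic ring opening of a cyclobutenone to a vinylketene. The reactant's four-membered ring consists of C1, C3, C6 and C7, with a double bond between C1 and C3 and a stereocentre at C6. The C7-C6 bond breaks, which opens the ring into a chain of four carbons running C6, C3, C1, C7. C1-C3 drops to a single bond, while C3-C6 rises to a double bond. C7-C1 rises to a double bond, and C7 then holds two double bonds, one to C1 and one to oxygen. Barriers are told in electronic energy, at B3LYP-D3(BJ)/def2-SVP; the structures are the gas-phase ones throughout, and a solvent model is laid on them in single-point calculations; a barrier is counted from the reactant at its lowest located minimum. In the gas phase this step's barrier is 26.7 kcal/mol; in a conductor-like polarizable continuum model of toluene it is 27.8 kcal/mol; that makes a shift of +1.1 kcal/mol. In the class as counted, 919 steps, this change of medium moves the barrier by +0.8 kcal/mol in the median; +0.3 kcal/mol to +1.1 kcal/mol covers eight of ten steps; this step, itself counted, lies at the upper edge of that span. Should a further step of the class come up, add 0.8 kcal/mol to its barrier in the gas phase to estimate the one in the conductor-like model of toluene, in most cases within 0.5 kcal/mol (so far does the span reach from its median); the margin takes up the spread of the shift: how near a continuum model comes to a real solvent is another matter; with 0.5 kcal/mol of margin on 0.8 kcal/mol, eight cases of ten share the sign of the shift, while its size runs from +0.3 kcal/mol to +1.1 kcal/mol. Taking this step as the case, 26.7 kcal/mol plus 0.8 kcal/mol is 27.5 kcal/mol; the barrier computed in the conductor-like model of toluene is 27.8 kcal/mol, and that leaves 0.3 kcal/mol, inside the margin; with nothing added the gap would be 1.1 kcal/mol.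

How often such an estimate holds was counted on some computed cases of the class; for further cases it may hold less often.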